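Student: In the formyl cyanate `N#COC=O`, how does the formyl group get from oxygen to nitrogen, and what does the barrier come to?

Start with what the drawing shows. In `O=[CH:7][O:5][C:1]#[N:8]` the carbon C7 carries a hydrogen and a carbonyl oxygen, and it is tied to O5. O5 in turn is tied to C1, and C1 is triply bonded to the terminal nitrogen N8. In the product `O=[CH:7][N:8]=[C:1]=[O:5]` the same formyl carbon sits on N8, and N8, C1 and O5 make a chain of two cumulated double bonds. So C7-N8 forms and C7-O5 breaks. Alongside, O5-C1 rises to a double bond and C1-N8 drops to a double bond. The four reacting atoms C7, O5, C1 and N8 have to close a ring of four atoms at the saddle point.

What would one say from the structures alone? The forecaster reasoned that the lone pair on N8 could reach for C7 while the bond to O5 was still largely there, since the carbonyl oxygen should make C7 a good acceptor. It therefore expected C7-N8 to change before C7-O5. The forecaster thought that the four-membered arrangement should cost energy, but that the acceptor character of C7 should keep the barrier in check. The forecaster pictured both bond changes going on at the same saddle point, so it expected a central transition state. It also expected a path in one stage, with no resting place on the way.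

Now walk the path. Two conventions come ahead of the numbers: by bond order is meant the Wiberg bond order in the IAO basis, and barriers are counted from the minimum at the reactant end of the path; unless something else is named they are given in electronic energy, in the gas phase, at B3LYP-D3(BJ)/def2-SVP.

The place to look at is the top of the hill, where both bonds to C7 are stretched: at 43% of the stretch of the path in which the bonds change the electronic energy at B3LYP-D3(BJ)/def2-SVP in the gas phase is 40.6 kcal/mol above the minimum at the reactant end of the path, with C7-N8 at 2.31 Å (bond order 0.18), C7-O5 at 2.02 Å (0.26). For this step the calculation gives a barrier of 40.6 kcal/mol in electronic energy above the minimum at the reactant end of the path at B3LYP-D3(BJ)/def2-SVP in the gas phase. A single-point energy on the same geometries yields a barrier of 38.4 kcal/mol in electronic energy above the minimum at the reactant end of the path at ωB97M-V/def2-TZVP//B3LYP-D3(BJ)/def2-SVP in the gas phase. On the height, the blind forecast of 31.0 kcal/mol for the barrier in electronic energy above the minimum at the reactant end of the path at B3LYP-D3(BJ)/def2-SVP in the gas phase was 9.6 kcal/mol too low.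

How do the two bonds at C7 stand against each other there? In the computed structure, at the transition state, C7-O5 is further along than C7-N8. As to the sequence over the whole path, the blind forecast that C7-N8 would change before C7-O5 along the path does not hold: along the path C7-O5 changes before C7-N8. Regarding the location of the saddle point, the forecast that the transition state would be central holds: judged by how far the bond changes have come, the transition state is central.

Next, keep your eye on C7 and its two partners at the product end of the path. The walk closes like this: at 100% of the stretch of the path in which the bonds change the electronic energy at B3LYP-D3(BJ)/def2-SVP in the gas phase is 17.4 kcal/mol below the minimum at the reactant end of the path, with C7-N8 at 1.45 Å (bond order 0.94), C7-O5 at 3.04 Å (0.03). The blind forecast that the path would run in one stage holds: along the path the bonds change in one stage.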